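`O=[C:6](/[CH:4]=[CH:2]/O)[CH3:8]`

The ring of atoms in which the bonds change has four members at the saddle point, C2, C4, C6 and C8, in the step `O=[C:6](/[CH:4]=[CH:2]/O)[CH3:8]>>O=[C:6]=[CH:4][CH:2](O)[CH3:8]`. A carbon-carbon bond forms, a carbon-carbon bond breaks, a carbon-carbon single bond becomes a double bond and a carbon-carbon double bond becomes a single bond: this step and the other members of its class, steps that start from one molecule, taken from two public data sets and computed anew, share this pattern of bonds. For the class it counts which bonds change and which of them share an atom, nothing else in the molecule; no member has more than 10 non-hydrogen atoms.

The reactant is a methyl ketone and an enol in one molecule, built on a chain of four carbons that runs C8, C6, C4, C2. C8 is a methyl carbon, bonded to the carbonyl carbon C6. C6 also bears the carbonyl oxygen and is joined by a single bond to C4. C4 carries one hydrogen and is double-bonded to C2. C2 carries one hydrogen and a hydroxyl group, and that hydroxyl group is drawn trans to C6 across the double bond. C4 is the shared neighbour of C2 and C6, and it forms no bond to C8.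

In this step the methyl group changes its carbon. C8-C6 breaks, and C8-C2 forms as a new bond between the methyl carbon and the hydroxyl-bearing carbon. C6-C4 rises to a double bond, and C2-C4 drops to a single bond. The product is a ketene, with C6 double-bonded to both C4 and its oxygen, and C2 is now a saturated carbon bearing the methyl group, the hydroxyl group and one hydrogen. Its chain of four carbons runs C8, C2, C4, C6.

Both barriers count from the minimum at the reactant end of the path, at B3LYP-D3(BJ)/def2-SVP, with geometries and harmonic frequencies of that level, as an ideal gas at 298.15 K and 1 atm; in this class one molecule passes through the saddle point. The Gibbs free energy of activation is the electronic barrier plus the changes in zero-point energy and thermal enthalpy, plus the entropy term, which is minus the temperature times the change in entropy. For this step the calculation gives 75.5 kcal/mol in electronic energy and 73.4 kcal/mol in free energy: its correction is -2.1 kcal/mol. Over 812 counted steps of the class: a median correction of -2.1 kcal/mol, -3.8 kcal/mol to -0.1 kcal/mol for four in five; this step's correction lies inside that range. Taking 2.1 kcal/mol off the electronic barrier of each of these steps gave the one in free energy to within 2.0 kcal/mol in at least four cases in five: the margin to keep. 75.5 kcal/mol less 2.1 kcal/mol leaves 73.4 kcal/mol; computed: 73.4 kcal/mol; the gap, 0.0 kcal/mol, lies inside the margin.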